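Start at the reactant end of the path, with the two molecules just as drawn: `COc1cccc([C:1](=[O:3])[CH:5]=[C:6]=[O:7])c1.C[C:8]#[CH:9]>>COc1cccc(-[c:1]2[o:3][cH:9][c:8](C)[c:6](=[O:7])[cH:5]2)c1`. The first molecule is a benzene ring with a methoxy group and, meta to it, a side chain. In that chain C1 is a ketone carbon, double-bonded to O3 and single-bonded to C5. C5 is double-bonded to C6, and C6 is double-bonded to O7, which gives the ketene end of the molecule. The second molecule is a small alkyne: C8 carries the methyl group, C9 carries the hydrogen, and the two share the triple bond.

The step drawn here, read from left to right, is a [4+2] cycloaddition of an alpha-oxoketene with an alkyne to a 4H-pyran-4-one.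

Draw the product and two bonds have to form: O3-C9 and C6-C8. Walk round the new ring: O3, C9, C8, C6, C5, C1, and back to O3. The product therefore holds a six-membered ring with one oxygen in it. C1 keeps the benzene ring, C8 keeps the methyl group, and C6 keeps O7 as a ketone oxygen. Inside the ring, C1-C5 rises to a double bond, O3-C1 drops to a single bond, C5-C6 drops to a single bond, and C8-C9 drops from a triple to a double bond. The methoxy group stays out of all this as drawn.

Anyone planning this step wants two things from the calculation: the height of the pass and its place on the path. The level is B3LYP-D3(BJ)/def2-SVP in the gas phase and the energies are given in electronic energy, unless something else is named; a barrier is counted from the complex of the two partners. By bond order is meant the Wiberg bond order in the IAO basis, by charge the IAO charge. The path has a single stage.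

How high is the pass? For the saddle point the calculation finds a 21.7 kcal/mol barrier in electronic energy above the complex of the two partners at B3LYP-D3(BJ)/def2-SVP in the gas phase. Beside it stands a 27.9 kcal/mol barrier in electronic energy above the complex of the two partners at ωB97M-V/def2-TZVP//B3LYP-D3(BJ)/def2-SVP in the gas phase.

Where does the transition state lie? The transition state lies at 33% of the stretch of the path in which the bonds change. Judged by how far the bond changes have come, the transition state is early.

The atoms to watch on the way through are O3 and C9 on one side of the new ring, C6 and C8 on the other. 50% into the stretch of the path in which the bonds change, the electronic energy at B3LYP-D3(BJ)/def2-SVP in the gas phase stands at 17.0 kcal/mol above the complex of the two partners; O3-C9 is 2.05 Å long (bond order 0.41), C6-C8 is 1.89 Å long (0.57).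

Next, the same four atoms again: O3, C9, C6 and C8. 98% into that stretch the energy stands at -34.6 kcal/mol; O3-C9 is 1.48 Å long (bond order 0.99), C6-C8 is 1.51 Å long (1.00).

At 98% of that stretch the path is not yet at its end: the energy there lies 22.9 kcal/mol above the minimum at the product end of the path. Over the whole step the calculation gives a reaction energy of -57.5 kcal/mol in electronic energy between the minima at the two ends of the path at B3LYP-D3(BJ)/def2-SVP in the gas phase.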